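In `CC[C@@H:3](CC#N)[C:4](=O)[CH:9]=[N+:7]=[N-:2]>>CC[C@@H:3](CC#N)[CH:9]=[C:4]=O.[N:7]#[N:2]`, C3 is a stereocentre that carries an ethyl group, a cyanomethyl group and a hydrogen, and it is bonded to the carbonyl carbon C4. As drawn, from left to right, this step is a Wolff rearrangement. C4 bears the carbonyl oxygen and links C3 to C9, a carbon with one hydrogen and the diazo group. In that group, N7 is the inner nitrogen, with a formal positive charge, and N2 is the terminal nitrogen, with a formal negative charge. The reactant is a diazo ketone, and the products are the ketene `CC[C@H:3]([CH:9]=[C:4]=O)CC#N` and dinitrogen `[N:7]#[N:2]`. C9-N7 breaks, and N7 leaves C9 bonded to N2. C3-C4 breaks and C3-C9 forms: C3 passes from C4 to C9 with its ethyl group, cyanomethyl group and hydrogen. C4-C9, drawn single in the reactant, rises to a double bond in the ketene. In the ketene, C9 carries C3 and one hydrogen, and C4 has two neighbours, C9 and the oxygen. N7-N2 is drawn double in the reactant and triple in dinitrogen, which carries no formal charge. One level serves throughout, B3LYP-D3(BJ)/def2-SVP, and the energies are electronic; no structure was relaxed in a solvent model: each such model acts on the gas-phase geometries as they are; the zero of every barrier is the reactant at its lowest located minimum. This step's barrier is 48.9 kcal/mol in a conductor-like polarizable continuum model of acetonitrile and 49.4 kcal/mol in the SMD (solvation model based on density) continuum model of acetonitrile; the shift with the change of model is +0.5 kcal/mol. Across the 110 steps counted in this class, the barrier shifts by a median of +0.6 kcal/mol, in eight of ten steps by +0.3 kcal/mol to +0.8 kcal/mol; this step, itself counted, lies within that span. With a further step of the class in view, the estimate of the barrier in the SMD model of acetonitrile is the value in the conductor-like model of acetonitrile plus 0.6 kcal/mol; that estimate has a margin of 0.3 kcal/mol, the farthest that the span runs from its median; what the margin covers is the shift's spread among the counted steps, not a model's error. For the step at hand, 48.9 kcal/mol plus 0.6 kcal/mol gives 49.5 kcal/mol; computed in the SMD model of acetonitrile, the barrier is 49.4 kcal/mol, so that 0.1 kcal/mol lies between the two, inside the margin; had nothing been added, 0.5 kcal/mol would lie between the two. On the same geometries the more reliable ωB97M-V/def2-TZVP puts this step's gas-phase barrier 9.7 kcal/mol lower than B3LYP-D3(BJ)/def2-SVP does.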